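The groups on and next to the reacting atoms can be read off the reaction as drawn, `[CH3:3][OH:9].C/[N:4]=[CH:1]/CC1CCCC1>>[CH2:3]=[O:9].C[NH:4][CH2:1]CC1CCCC1`. The left side holds methanol, `[CH3:3][OH:9]`, and an imine, `C/[N:4]=[CH:1]/CC1CCCC1`. In methanol the reacting carbon C3 bears three hydrogens, one of them the named H3, and the oxygen O9 bears the named H9. In the imine the nitrogen N4 carries a methyl group and is joined by a double bond to C1. C1 bears one hydrogen and a methylene group, and that methylene group links C1 to a cyclopentyl ring. This ring has five carbons, all of them unlabelled. The right side holds formaldehyde, `C=O`, and a secondary amine, `CNCCC1CCCC1`. The step drawn here, read from left to right, is an uncatalysed transfer of two hydrogens from an alcohol to an imine.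

Four bonds are drawn as forming or breaking, and each of the four involves H9 or H3. H3 passes from C3 to C1: H3-C3 breaks and H3-C1 forms. H9 passes from O9 to N4: O9-H9 breaks and H9-N4 forms. Two further bonds change in order between atoms that stay joined: C3-O9 rises to a double bond, and C1-N4 drops to a single bond. On the formaldehyde side, C3 keeps its two other hydrogens, and O9 ends up bonded to C3 alone. On the amine side, N4 bears the methyl group, the former H9 and C1, while C1 bears the former H3, its original hydrogen and the methylene group. The methyl group on N4 and the methylene group on C1 stay where they are drawn, and the cyclopentyl ring stays intact from left to right. The drawing gives the two ends of the step and the atoms that change partners.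

Counted from the complex of the two partners, the energies are electronic, at B3LYP-D3(BJ)/def2-SVP in the gas phase; how far a bond has come is measured by the share made of its change in Wiberg bond order from end to end of the path. 34.0 kcal/mol is the barrier, +8.8 kcal/mol the reaction energy. The saddle point has H3-C1 at 1.53 Å (bond order 0.33), H9-N4 at 1.13 Å (bond order 0.63), H3-C3 at 1.28 Å (bond order 0.60) and O9-H9 at 1.40 Å (bond order 0.26). The 76 steps of its class, computed alike, have a median of 52% for how far the four forming and breaking bonds have come at the saddle point, and eight of ten lie between 49% and 56%; here it is 51% on the mean: this step lies inside that span. Halved at the median of their reaction energies, +3.8 kcal/mol, these steps show a median of 50% at the saddle points of the less uphill half and of 54% in the other half: in this class the bonds have come less far at the saddle points of the less uphill steps; this step is of the more uphill half. Taken class by class, 154 classes computed alike: the classes' saddle points lie at a median of 26% in the third with the most downhill median reaction energies (-108.0 kcal/mol to -35.0 kcal/mol), 39% in the middle third, 51% in the third at the uphill end (-10.0 kcal/mol to +38.3 kcal/mol); this step's class, at +3.8 kcal/mol, belongs to the last third; for related steps textbooks know this direction, the more downhill the earlier the saddle point, as the Hammond postulate. In this step's class the bonds have come within 4 points of the class's median in eight of ten or more of the steps: so much to allow for on a next step of the class; less far the less uphill that next step is.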